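Look at this step with me: `Cl[C:5]1=[CH:4][CH:9]=[CH:6]CC1.CC(=O)[C:1]#[CH:8]>>CC(=O)[C:1]1=[CH:8][C@:5]2(Cl)CC[C@H:6]1[CH:9]=[CH:4]2`. What strikes somebody who has only these structures? The forecaster reasoned that the ring would lock C5, C4, C9 and C6 in the shape the reaction needs, and it thought that C5 and C6 could then meet the triple bond with no reorganisation. You can read off the drawing that C5-C8 and C6-C1 are the two bonds that form, that C5 carries the chlorine and that C1 carries the acetyl group.

What would those two groups do? The forecaster assumed that the acetyl group would pull electron density out of the triple bond, and it reasoned that C8 should be the more electrophilic end. How long should the new bonds be at the saddle point? The forecaster expected C6-C1 to lag because the acetyl group would make C1 less eager to bond. It reasoned that the chlorine would retard C5-C8 a little, so the gap between the two distances should stay moderate. It guessed a value for each, with C5-C8 the shorter.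

And the height of the climb? The forecaster judged that the barrier would be that of an activated alkyne meeting a ring-locked diene. It reasoned that the alkyne would have to bend and that the chlorine would cost a little, so the barrier should sit somewhat above that case. What about the place of the saddle point on the path? The forecaster concluded that both new bonds would still be long there and that the product would lie strongly downhill, so the transition state should come early.

Now to the calculation.

The step drawn here, read from left to right, is a Diels-Alder reaction with an alkyne as the dienophile.

Turning an acyl group about its bond to the alkyne carbon can give more than one saddle point, and only one of them is given here, so its barrier is not shown to be the lowest; in a check of twelve reactions of ester and ketone alkynes (b3lyp-d3bj with def2-svp, three starts each, one group turned) two or three were found, the next about as high as the lowest on ten.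

Partner A is `Cl[C:5]1=[CH:4][CH:9]=[CH:6]CC1`, which bears C4, C5, C6 and C9, and partner B is `[CH:8]#[C:1]C(C)=O`, which bears C1 and C8.

Start with the saddle point itself, which has a single imaginary frequency of 461i cm-1. The reacting atoms form a ring of six atoms at the transition state. Take the bond at the chlorine-bearing carbon, where the optimised structure has a C5-C8 distance of 2.10 Å at the transition state. The forecast of 2.20 Å for C5-C8 was 0.10 Å too long, which counts as a hit. The bond at the acetyl-bearing carbon comes in with a C6-C1 distance of 2.43 Å. The forecast of 2.35 Å for C6-C1 was 0.08 Å too short, which counts as a hit. For comparison, the product structure carries a C5-C8 distance of 1.51 Å at the product end of the path and a C6-C1 distance of 1.52 Å.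

How far have the bonds come at the saddle point? For what follows, the charges are IAO charges and the bond orders are of Wiberg's kind, in the IAO basis, at B3LYP-D3(BJ)/def2-SVP. The two new bonds carry a C5-C8 bond order of 0.39 at the transition state and a C6-C1 bond order of 0.22. C5-C8 stands at 38% of its change in bond order, and C6-C1 stands at 22% of its change in bond order. The two forming bonds have made 30% of their change in bond order on average. The blind forecast that the transition state would be early holds: this is an early transition state.

What are the old bonds doing meanwhile? Inside the diene unit you find a C4-C9 bond order of 1.34 at the transition state, beside a C5-C4 bond order of 1.42 and a C9-C6 bond order of 1.55. The alkyne unit has a C8-C1 bond order of 2.42. Along the path the bonds change in one stage.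

Which way does electron density travel? Look at the orbitals: the gap from the HOMO of partner B to the LUMO of partner A at B3LYP-D3(BJ)/def2-SVP, 6.4 eV, is larger than the gap from the HOMO of partner A to the LUMO of partner B at B3LYP-D3(BJ)/def2-SVP, 4.1 eV. At the saddle point, partner A has given up 0.14 e of charge at the transition state, and partner B has taken up 0.14 e of charge at the transition state.

That brings us to the energies. Energies are given in electronic energy at ωB97M-V/def2-TZVP//B3LYP-D3(BJ)/def2-SVP in the gas phase and a barrier is counted from the separated molecules, unless something else is named. What does it cost to bring each molecule into shape? For the ring the calculation needs 18.7 kcal/mol of electronic energy to distort partner A into its transition-state shape at B3LYP-D3(BJ)/def2-SVP in the gas phase. The alkyne takes 9.5 kcal/mol of electronic energy to distort partner B into its transition-state shape at B3LYP-D3(BJ)/def2-SVP in the gas phase. Against these stands an electronic interaction energy of -18.4 kcal/mol between the two distorted partners at the transition state at B3LYP-D3(BJ)/def2-SVP in the gas phase. Across the whole step the calculation has a -56.4 kcal/mol reaction energy between the separate, relaxed molecules of the two sides, in electronic energy at ωB97M-V/def2-TZVP//B3LYP-D3(BJ)/def2-SVP in the gas phase.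

So how high is the climb? First comes a barrier of 9.9 kcal/mol above the separated molecules, in electronic energy at B3LYP-D3(BJ)/def2-SVP in the gas phase. Then comes a barrier of 16.9 kcal/mol above the separated molecules, in electronic energy at ωB97M-V/def2-TZVP//B3LYP-D3(BJ)/def2-SVP in the gas phase. The blind forecast of 21.0 kcal/mol for the barrier in electronic energy above the separated molecules at ωB97M-V/def2-TZVP//B3LYP-D3(BJ)/def2-SVP in the gas phase was 4.1 kcal/mol too high.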